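`CC[C:3](=[O:9])/[CH:5]=[C:1](/C)[O:6][C:7](=O)c1ccccc1F`

On C3 of `CC[C:3](=[O:9])/[CH:5]=[C:1](/C)[O:6][C:7](=O)c1ccccc1F` sit an ethyl group and the keto oxygen O9; on C1 sit a methyl group and the ester oxygen O6; C5, between them, bears one hydrogen. The reaction as drawn is `CC[C:3](=[O:9])/[CH:5]=[C:1](/C)[O:6][C:7](=O)c1ccccc1F>>CC/[C:3]([O:9][C:7](=O)c1ccccc1F)=[CH:5]/[C:1](C)=[O:6]`. As drawn, from left to right, this step is a 1,5-shift of an acyl group between the two oxygens of an enol ester of a 1,3-dicarbonyl compound.

What passes from one oxygen to the other? The acyl carbon C7, which stands on O6 in the reactant. C7 carries its own carbonyl oxygen and a benzene ring, and that ring bears a fluorine on the carbon next to the point of attachment. Both stay with C7 throughout the step.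

What links the two oxygens? A chain of three carbons: O6 is bonded to C1, C1 to C5, C5 to C3, and C3 to O9. In the reactant C1 and C5 share a double bond, with C3 and O6 on the same side of it as drawn, and the methyl group on C1 stands opposite C3. C3 and O9 share the other double bond of the chain.

Which bonds change? O9-C7 forms and O6-C7 breaks. Along the chain, C3-C5 rises to a double bond, C1-O6 rises to a double bond, O9-C3 drops to a single bond and C5-C1 drops to a single bond. The ethyl group, the methyl group and the hydrogen on C5 stay on their atoms.

How does the new double bond stand in the product, `CC/[C:3]([O:9][C:7](=O)c1ccccc1F)=[CH:5]/[C:1](C)=[O:6]`? As drawn, O9, now an ester oxygen, and C1 lie on the same side of C3-C5, and C1 carries its methyl group beside the keto oxygen O6.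

Both barriers are electronic energies in the gas phase, counted from the reactant at its lowest located minimum, on geometries from B3LYP-D3(BJ)/def2-SVP. This step's barrier is 12.9 kcal/mol at B3LYP-D3(BJ)/def2-SVP and 13.7 kcal/mol at ωB97M-V/def2-TZVP: it moves by +0.8 kcal/mol. The class's own record, 160 steps computed alike: a median move of +1.8 kcal/mol, eight of ten from +1.0 kcal/mol to +2.9 kcal/mol: this step lies under the lower end of that span. The barrier at B3LYP-D3(BJ)/def2-SVP with the class's median added came within 1.1 kcal/mol of the barrier at ωB97M-V/def2-TZVP in eight of ten or more of these steps: allow for as much on a next step of the class. For this step the sum is 14.7 kcal/mol and the barrier at ωB97M-V/def2-TZVP 13.7 kcal/mol: 1.0 kcal/mol apart, within the allowance.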